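What is the barrier of the step `C/[CH:1]=[CH:7]/[CH:8]=[CH2:9].CC(C)C(=O)[CH:6]=[CH2:2]>>CC(C)C(=O)[C@@H:6]1[C@H:1](C)[CH:7]=[CH:8][CH2:9][CH2:2]1`, and how far does that number depend on the level of theory?

In `C/[CH:1]=[CH:7]/[CH:8]=[CH2:9]` a methyl group sits on C1, one end of the four-carbon run C1, C7, C8, C9, and the other end, C9, is a methylene. In `CC(C)C(=O)[CH:6]=[CH2:2]` C6 carries the carbonyl of an isopropyl ketone, and C2 is a methylene end. Two bonds must form, C1-C6 and C9-C2. C7-C1, C9-C8 and C2-C6 each drop to a single bond, while C8-C7 rises to a double bond. The product `CC(C)C(=O)[C@H]1CCC=C[C@H]1C` holds a six-membered ring. The step drawn here, read from left to right, is a Diels-Alder reaction. The saddle point in question is endo, with the ketone's carbonyl group s-cis to the reacting C2-C6 double bond.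

From the structures one would expect the carbonyl on C6 to bring the barrier somewhat below that of unactivated cases. The forecaster reasoned that the isopropyl group should push the barrier slightly above that of a simpler vinyl ketone. The forecaster judged the step to be strongly downhill, since two pi bonds would give way to two single bonds and a ring would form.

For the height of the barrier, what follows is electronic energy at ωB97M-V/def2-TZVP on geometries from B3LYP-D3(BJ)/def2-SVP in the gas phase, with each barrier counted from the separated molecules, wherever nothing else is named. The optimised saddle point carries a barrier of 15.0 kcal/mol in electronic energy above the separated molecules at ωB97M-V/def2-TZVP//B3LYP-D3(BJ)/def2-SVP in the gas phase. The blind forecast of 18.5 kcal/mol for the barrier in electronic energy above the separated molecules at ωB97M-V/def2-TZVP//B3LYP-D3(BJ)/def2-SVP in the gas phase lies 3.5 kcal/mol over the calculated value.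

One saddle point carries several numbers once the level changes. The barrier in electronic energy above the separated molecules in the gas phase, always with the saddle point and the minima on both sides as optimised at B3LYP-D3(BJ)/def2-SVP, comes to 7.9 kcal/mol at B3LYP-D3(BJ)/def2-SVP, 14.1 kcal/mol at M06-2X/def2-TZVP, 8.9 kcal/mol at PBE0-D3(BJ)/def2-TZVP, 13.6 kcal/mol at ωB97X-D/6-311+G(d,p) and 15.0 kcal/mol at ωB97M-V/def2-TZVP. Two of these levels can be read against the level of the geometry itself. Set against B3LYP-D3(BJ)/def2-SVP, M06-2X/def2-TZVP//B3LYP-D3(BJ)/def2-SVP raises the barrier, counted from the separated molecules, by 6.2 kcal/mol; both barriers are in electronic energy in the gas phase. Likewise, set against B3LYP-D3(BJ)/def2-SVP, ωB97X-D/6-311+G(d,p)//B3LYP-D3(BJ)/def2-SVP raises the barrier, counted from the separated molecules, by 5.7 kcal/mol; both barriers are in electronic energy in the gas phase.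

Where the step leads comes next. The path has a -33.2 kcal/mol reaction energy in electronic energy between the minima at the two ends of the path at B3LYP-D3(BJ)/def2-SVP in the gas phase. It also has a -36.4 kcal/mol reaction energy in electronic energy between the minima at the two ends of the path at ωB97M-V/def2-TZVP//B3LYP-D3(BJ)/def2-SVP in the gas phase. The step delivers a -44.4 kcal/mol reaction energy in electronic energy between the separate, relaxed molecules of the two sides at ωB97M-V/def2-TZVP//B3LYP-D3(BJ)/def2-SVP in the gas phase. The blind forecast of -40.0 kcal/mol for the reaction energy in electronic energy between the separate, relaxed molecules of the two sides at ωB97M-V/def2-TZVP//B3LYP-D3(BJ)/def2-SVP in the gas phase lies 4.4 kcal/mol over the calculated value.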